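In `COC(=O)C[N+:1](=[CH2:3])[O-:8].N#CC[N:4]=[CH2:2]>>COC(=O)C[N:1]1[CH2:3][N:4](CC#N)[CH2:2][O:8]1`, a methylene group links N1 of the nitrone to a methyl ester group, and a cyanomethyl group sits on N4 of the imine. The step drawn here, read from left to right, is a 1,3-dipolar cycloaddition of a nitrone to an imine. The nitrone `[CH2:3]=[N+:1]([O-:8])CC(=O)OC` bears a formal positive charge on N1 and a formal negative charge on O8, and N1 is double-bonded to the methylene carbon C3. The imine `[CH2:2]=[N:4]CC#N` has its double bond between N4 and the methylene carbon C2. Neither C3 nor C2 carries a substituent, each having two hydrogens. Two bonds form: C3-N4 joins the carbon of the nitrone to the nitrogen of the imine, and O8-C2 joins the oxygen of the nitrone to the carbon of the imine. C3-N1 drops to a single bond, and N4-C2 drops to a single bond. The product `COC(=O)C[N:1]1[CH2:3][N:4](CC#N)[CH2:2][O:8]1` has a ring of five atoms, in the sequence N1, C3, N4, C2, O8, and carries no formal charges. A barrier is counted from the separated molecules; no structure was relaxed in a solvent model: each such model acts on the gas-phase geometries as they are; one level serves throughout, B3LYP-D3(BJ)/def2-SVP, and the energies are electronic. The path computed for this step runs through the exo saddle point. This step's barrier is 9.3 kcal/mol in a conductor-like polarizable continuum model of acetonitrile and 8.1 kcal/mol in the SMD (solvation model based on density) continuum model of acetonitrile: a change of -1.2 kcal/mol. Among the steps counted for the class, 67 in all, the median of the shifts is -1.1 kcal/mol, and -1.7 kcal/mol to -0.6 kcal/mol is the span of eight in ten; this step, itself not counted, lies within that span. For a further step that belongs to this class, the barrier in the SMD model of acetonitrile is estimated as the one in the conductor-like model of acetonitrile less 1.1 kcal/mol, in most cases within 0.6 kcal/mol (so far does the span reach from its median); the margin is as wide as the shift scatters in the class and says nothing of a model's accuracy; at 0.6 kcal/mol the margin is over half of the median's 1.1 kcal/mol: the rule says which way the barrier shifts rather than how far. This step's barrier by the rule is 9.3 kcal/mol less 1.1 kcal/mol, which is 8.2 kcal/mol; computed in the SMD model of acetonitrile, the barrier is 8.1 kcal/mol, a distance of 0.1 kcal/mol, inside the margin; without the 1.1 kcal/mol of the rule the gap is 1.2 kcal/mol.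

How often such an estimate holds was counted on some computed cases of the class; for further cases it may hold less often.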